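`O=[C:4]1[C@H:10]2[CH:2]=[C:11](C(F)(F)F)[C@@H:9]([O:6]1)[CH:7]=[C:5]2c1ccccn1>>O=[C:4]=[O:6].FC(F)(F)[c:11]1[cH:2][cH:10][c:5](-c2ccccn2)[cH:7][cH:9]1`

`O=[N+]([O-])c1ccc([C:5]2=[CH:7][C@@H:9]3[C:11](C(F)(F)F)=[CH:2][C@H:10]2[C:4](=O)[O:6]3)cc1>>O=[C:4]=[O:6].O=[N+]([O-])c1ccc(-[c:5]2[cH:10][cH:2][c:11](C(F)(F)F)[cH:9][cH:7]2)cc1`

The two reactions drawn here belong to one class: read from left to right, each is a retro-Diels-Alder loss of carbon dioxide from the bicyclic adduct of a 2-pyrone and an alkyne.

The 2-pyridyl member and the 4-nitrophenyl member differ in a single group, the one on C5. In the 2-pyridyl member that group is a pyridine ring, joined to C5 through the ring carbon next to its nitrogen. In the 4-nitrophenyl member it is a benzene ring with a nitro group on the ring carbon opposite the one joined to C5.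

Each reactant is a bicycle with C9 and C10 as bridgeheads. Three bridges of two atoms run between them: C2 and C11, C5 and C7, and the ester bridge of C4 and O6. C4 carries the carbonyl oxygen and C11 carries a trifluoromethyl group. The two ring double bonds are C2-C11 and C5-C7.

Two bonds break in each reaction, C10-C4 and C9-O6, and no new bond joins atoms that were apart. O6-C4 rises to a double bond, and C4 leaves with its two oxygens as carbon dioxide. The group that changes stands on neither broken bond: C5 is bonded directly to C10, one end of C10-C4, and lies two bonds from C9.

The six carbons C2, C11, C9, C7, C5 and C10 remain as a benzene ring, the second product. That ring has the trifluoromethyl group on C11 and, opposite it, the varied group on C5.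

Each structure is the one optimised at B3LYP-D3(BJ)/def2-SVP, whatever the level of its energy; the two barriers have the same kind of zero: the reactant at its lowest located minimum; the barriers are given in electronic energy, in the gas phase; no lower barrier is named where the two lie within 1.0 kcal/mol.

For the 2-pyridyl member the barrier at B3LYP-D3(BJ)/def2-SVP is 15.5 kcal/mol, for the 4-nitrophenyl member it is 14.4 kcal/mol, a gap of 1.1 kcal/mol with the 4-nitrophenyl member as the lower.

The 2-pyridyl member comes to a barrier of 20.1 kcal/mol at ωB97M-V/def2-TZVP, the 4-nitrophenyl member to one of 19.1 kcal/mol: the two lie 1.0 kcal/mol apart, too close to call.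

Between B3LYP-D3(BJ)/def2-SVP and ωB97M-V/def2-TZVP the two barriers move by +4.6 kcal/mol (the 2-pyridyl member) and +4.7 kcal/mol (the 4-nitrophenyl member); the gap, the 4-nitrophenyl member's barrier less the 2-pyridyl member's, goes from -1.1 kcal/mol to -1.0 kcal/mol: a move of 0.1 kcal/mol.

Across 329 counted pairs of 247 reactions in this class, 4.9 kcal/mol is the median size of a barrier's move and 0.2 kcal/mol that of a gap's; eight of ten gaps move by 0.4 kcal/mol or less; taken over the 129 pairs whose gap is called at B3LYP-D3(BJ)/def2-SVP: the same order at ωB97M-V/def2-TZVP in 118, the other order in none, too close to call in 11; the class's count takes in this pair too.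

As for a further pair of this class, the gap at B3LYP-D3(BJ)/def2-SVP stands for the gap at ωB97M-V/def2-TZVP, give or take 0.4 kcal/mol in eight cases of ten; the barriers themselves move at least twice as far: 4.9 kcal/mol in the median against 0.2 kcal/mol; how true either level is lies outside these numbers.

This pair's own move of the gap, 0.1 kcal/mol, lies within the 0.4 kcal/mol that covers eight cases of ten; the 4-nitrophenyl member has the lower barrier at B3LYP-D3(BJ)/def2-SVP; at ωB97M-V/def2-TZVP the two are too close to call.

How often such an estimate holds was counted on some computed cases of the class; for further cases it may hold less often.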